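In `C=C[C:7]#[N+:2][O-:1].COC(=O)[C:3](F)=[CH2:5]>>C=C[C:7]1=[N:2][O:1][C@@:3](F)(C(=O)OC)[CH2:5]1` two bonds have to be made, C7-C5 and O1-C3, and no bond has to be broken outright. Two others change their drawn order: C7-N2 drops to a double bond and C5-C3 drops to a single bond. N2-O1 is drawn as a single bond on both sides of the arrow, with a formal positive charge on N2 and a formal negative charge on O1 on the left and neither on the right. The nitrile oxide `C=C[C:7]#[N+:2][O-:1]` is a chain of three reacting atoms, C7 joined to N2 and N2 joined to O1, so its two ends are C7 and O1. A vinyl group stands on C7. The alkene `[CH2:5]=[C:3](F)C(=O)OC` carries fluorine and the methyl ester group on C3, and C5 is its methylene end. Each end of the alkene takes one end of the chain: C5 goes to C7 and C3 goes to O1. The fluorine and the ester group therefore end up on the carbon bonded to O1, and the methylene carbon C5 lies between C3 and C7. The product `C=C[C:7]1=[N:2][O:1][C@@:3](F)(C(=O)OC)[CH2:5]1` holds a five-membered ring, made up of C7, N2, O1, C3 and C5. Its vinyl group stays on C7, with its carbon-carbon double bond unchanged. C3 now bears four different groups: fluorine, the ester group, O1 and C5. C7-C5 and O1-C3 form in the same step. At the saddle point of this step the reacting atoms form a ring of five atoms, and the ester carbonyl group is s-cis to the reacting C5-C3 double bond. Energies are electronic, at B3LYP-D3(BJ)/def2-SVP; the barrier is counted from the complex of the two partners; each number in a solvent rests on single points at the gas-phase geometries and is set against the gas phase; 0.5 kcal/mol or less counts as about the same. For this step the calculation finds a barrier of 12.3 kcal/mol in the gas phase. The conductor-like model lowers the barrier by 0.4 kcal/mol in acetonitrile and lowers it by 0.2 kcal/mol in toluene: both count as about the same as in the gas phase. SMD lowers the barrier by 0.6 kcal/mol in acetonitrile and leaves it unchanged to the tenth of a kcal/mol in toluene: the second counts as about the same as in the gas phase. For each solvent the two continuum models, the conductor-like one and SMD, give barriers within 0.5 kcal/mol of each other. Charges are IAO charges. The labelled atoms are C7, N2 and O1 of the nitrile oxide and C3 and C5 of the alkene, and the bonds that change at them are N2-O1, drawn single on both sides, C7-N2, which drops to a double bond, C5-C3, which drops to a single bond, and the new bonds C7-C5 and O1-C3. The labelled atoms bear about as much charge, whatever its sign, at the transition state as at the reactant end of the path. Take 100 steps computed alike whose labelled atoms bear about as much charge, signs aside, at the transition state: acetonitrile in the conductor-like model lowers the barrier in 51 of them, leaves it about the same in 33 and raises it in 16; this step is among the 33 with about the same barrier; in SMD acetonitrile lowers this step's barrier.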